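What sits at the reacting atoms of this step, and which bonds differ between its two sides?

Start from the drawing: `Cl[C:1](=[CH2:9])[CH:8]=[O:7].CO[C:5](OC)=[CH2:6]>>CO[C:5]1(OC)[O:7][CH:8]=[C:1](Cl)[CH2:9][CH2:6]1`. The step drawn here, read from left to right, is a hetero-Diels-Alder reaction of a heterodiene with an alkene.

Take the heterodiene, `[CH2:9]=[C:1](Cl)[CH:8]=[O:7]`, atom by atom. A chlorine sits on C1, and C1 stands between a methylene end, C9, and an aldehyde group made up of C8 and its oxygen, O7. The four atoms O7, C8, C1 and C9 form the chain that reacts. Now the alkene, `[CH2:6]=[C:5](OC)OC`. Two methoxy groups sit on C5, and the double bond of C5 leads to a methylene end, C6.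

On the right stands one molecule, `CO[C:5]1(OC)[CH2:6][CH2:9][C:1](Cl)=[CH:8][O:7]1`, with a single six-membered ring. Two bonds are new on this side: C9-C6 forms between the two methylene ends, and O7-C5 forms between the aldehyde oxygen and the carbon with the methoxy groups. Three double bonds of the left side are gone: C9-C1 drops to a single bond, C8-O7 drops to a single bond, and C6-C5 drops to a single bond. C1-C8 rises to a double bond, and this bond is the one double bond in the ring. C5 now bears three oxygen atoms: O7 and those of its two methoxy groups.

Each reaction energy is taken between the separate, relaxed molecules of the two sides; all energies are electronic energies in the gas phase; the two levels differ in how the energy is computed, not in the structures: the geometries are those of B3LYP-D3(BJ)/def2-SVP.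

At B3LYP/def2-SVP this step's reaction energy is -32.3 kcal/mol; at B3LYP-D3(BJ)/def2-SVP it is -39.2 kcal/mol: the reaction energy shifts by -6.9 kcal/mol.

Among the 174 steps counted for this class, the shift has a median of -6.8 kcal/mol, eight of ten from -8.8 kcal/mol to -5.6 kcal/mol; this step is among those counted and lies inside that span.

With a further step of this class in hand, the class's rule gives that step's reaction energy at B3LYP-D3(BJ)/def2-SVP as the one at B3LYP/def2-SVP less 6.8 kcal/mol, with a margin of 2.0 kcal/mol, as far as that span reaches from the median; such a margin covers the move from one level to the other and says nothing of the error left at the second.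

For this step the rule yields -32.3 kcal/mol less 6.8 kcal/mol, that is -39.1 kcal/mol; at B3LYP-D3(BJ)/def2-SVP the calculation gives -39.2 kcal/mol, 0.1 kcal/mol away, inside the margin.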